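The two reactants are `CC[C:2]#[N+:1][CH2-:9]` and `COC[CH:7]=[CH2:3]`. In the first, three atoms stand in a row: the methylene carbon C9, drawn with a negative formal charge, the nitrogen N1, drawn with a positive formal charge, and the carbon C2, which is drawn triply bonded to N1 and carries an ethyl group. In the second, C3 is the unsubstituted methylene end of a carbon-carbon double bond, and C7 is the inner alkene carbon, which bears a methoxymethyl group. The product is `CC[C:2]1=[N:1][CH2:9][C@@H:7](COC)[CH2:3]1`. Its ring is five-membered and holds four carbon atoms and one nitrogen atom.

A comparison of the drawings gives the list of changes. C2-C3 forms, and it joins the ethyl-bearing carbon to the unsubstituted alkene end. C9-C7 forms, and it joins the methylene carbon to the alkene carbon that carries the methoxymethyl group. C3-C7 drops to a single bond. C7 has four different neighbours in the product and is drawn there as a stereocentre. The formal charges on C9 and N1 are gone in the product, and the link between C2 and N1 is drawn as a double bond inside the ring.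

Three questions are open. Do the two new carbon-carbon bonds close one after the other or side by side? Where on the path does the transition state lie? How high is the barrier?

Two conventions are needed for the walk along the path. On the energies, what follows is electronic energy at B3LYP-D3(BJ)/def2-SVP in the gas phase wherever nothing else is named, with each barrier counted from the complex of the two partners. On the bonds, by bond order is meant the Wiberg bond order in the IAO basis.

The walk starts at the reactant end, and the things to look at there are the two gaps between the partners, from C2 to C3 and from C9 to C7. In the calculation, 2% into the stretch of the path in which the bonds change, the electronic energy at B3LYP-D3(BJ)/def2-SVP in the gas phase stands at 4.3 kcal/mol above the complex of the two partners; C2-C3 is 2.81 Å long (bond order 0.06), C9-C7 is 3.09 Å long (0.04).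

Next comes the top of the energy profile. According to the computed path, the transition state lies at 43% of the stretch of the path in which the bonds change. The saddle point corresponds to a barrier of 8.3 kcal/mol in electronic energy above the complex of the two partners at B3LYP-D3(BJ)/def2-SVP in the gas phase. A single-point energy on the same geometry yields a barrier of 10.1 kcal/mol in electronic energy above the complex of the two partners at ωB97M-V/def2-TZVP//B3LYP-D3(BJ)/def2-SVP in the gas phase.

Beyond the saddle point the same two contacts are examined again, now on the product side, where the five atoms C2, N1, C9, C7 and C3 outline the ring. At this stage, 77% into the stretch of the path in which the bonds change, the electronic energy at B3LYP-D3(BJ)/def2-SVP in the gas phase stands at 14.2 kcal/mol below the complex of the two partners; C2-C3 is 2.00 Å long (bond order 0.74), C9-C7 is 2.01 Å long (0.75).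

The question of sequence remains, and it concerns the two new bonds over the whole course of the reaction. The analysis of the bond orders finds that along the path C2-C3 and C9-C7 change together.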